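`[N-:4]=[N+:6]=[O:5].CC(C)O[CH:1]=[CH2:7]`

A ring of five reacting atoms, C1, C7, N4, N6 and O5, is where the bonds change in `[N-:4]=[N+:6]=[O:5].CC(C)O[CH:1]=[CH2:7]>>CC(C)O[C@@H:1]1[O:5][N:6]=[N:4][CH2:7]1`. The step drawn here, read from left to right, is a 1,3-dipolar cycloaddition of nitrous oxide to an alkene.

Which molecules stand on the left? One is nitrous oxide, `[N-:4]=[N+:6]=[O:5]`, a chain of three atoms with N6 in the middle, a formal positive charge on N6 and a formal negative charge on N4. The other is isopropyl vinyl ether, `CC(C)O[CH:1]=[CH2:7]`, whose double bond is C1-C7.

What sits at the two carbons of that double bond? C1 carries the isopropoxy group through its oxygen and one hydrogen. C7 is a bare methylene end.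

What stands on the right? One molecule, `CC(C)O[C@@H:1]1[O:5][N:6]=[N:4][CH2:7]1`, a five-membered ring with the isopropoxy group on C1, which is drawn as a stereocentre. Its formal charges are gone.

Which bonds differ between the two sides? O5-C1 forms, and N4-C7 forms. C1-C7 drops to a single bond, and O5-N6 drops to a single bond. No bond breaks as drawn.

Each reaction energy is the difference between the separate, relaxed molecules of the two sides: what the product side has, less what the reactant side has; throughout this class two molecules become one; the geometries, the harmonic frequencies and the energies all come from one level, B3LYP-D3(BJ)/def2-SVP in the gas phase. For this step the calculation gives a reaction energy of -10.9 kcal/mol in electronic energy and of -8.0 kcal/mol with zero-point energy: its correction is +2.9 kcal/mol.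

Zero-point energy is what vibrations hold even at absolute zero; two molecules end as one, so free motion has turned into further vibrations, and the product side holds more zero-point energy. Leaving the class aside and counting all 22,029 computed steps in which two molecules become one, none larger than 28 non-hydrogen atoms, around a median of +4.5 kcal/mol, four in five of the corrections lie from +3.4 kcal/mol to +5.6 kcal/mol; a step of an unknown class can go by this: add 4.5 kcal/mol to its electronic reaction energy, give or take 1.1 kcal/mol. That margin comes from the classes counted, most of them cycloadditions, and holds less often outside them.

For the 152 steps counted in this class alone the correction has a median of +3.0 kcal/mol and spans +2.5 kcal/mol to +3.4 kcal/mol in four cases of five; the step told here stands inside that range. Knowing the class sharpens the estimate: add 3.0 kcal/mol to the electronic reaction energy of a further step to reach the one with zero-point energy, margin 0.5 kcal/mol (how far that range reaches from its median); it is the correction's spread that the margin measures: how accurate the reaction energy is at this level is another matter.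

This step by the coarser rule: -6.4 kcal/mol, against -8.0 kcal/mol from the calculation, a gap of 1.6 kcal/mol, outside that rule's margin of 1.1 kcal/mol. By the class's rule the estimate is -10.9 kcal/mol plus 3.0 kcal/mol, or -7.9 kcal/mol: a gap of 0.1 kcal/mol to the computed -8.0 kcal/mol, inside that rule's margin of 0.5 kcal/mol; here the class's rule comes nearer.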